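Student: How high is the barrier of this step, and how much does the number depend on the level of theory?

Tutor: Start with the ring of atoms in which the bonds change, and read it off the reaction as drawn: `C[C:9]#[C:1][CH2:8][B:7]1OCCO1.FC[CH:4]=[O:2]>>C[C:9](=[C:1]=[CH2:8])[C@@H:4](CF)[O:2][B:7]1OCCO1`. The step drawn here, read from left to right, is a propargylboration of an aldehyde, in which the far end of the triple bond takes the carbonyl carbon over a ring of six. Walk round the labels: C9, C1, C8, B7, O2, C4, and back to C9. At the transition state these reacting atoms form a ring of six.

Now go through the changes in the drawing. C9-C4 forms, joining the far end of the triple bond to the carbonyl carbon. B7-O2 forms, joining boron to the carbonyl oxygen. C8-B7 breaks. Along the remaining sides of the ring, C1-C8 rises to a double bond, C9-C1 drops to a double bond, and O2-C4 drops to a single bond. In the product, boron is bonded to O2, and C1 carries two double bonds.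

The saddle point and the minima on both sides were optimised at B3LYP-D3(BJ)/def2-SVP, in the gas phase. Every other level here is a single point on those optimised structures. Two questions are open. How high is the barrier at the level of the optimisation? And what does each of the other levels give for this saddle point and for the reaction energy?

Unless something else is named, barriers are counted from the complex of the two partners and given in electronic energy, in the gas phase, at B3LYP-D3(BJ)/def2-SVP. The calculation gives a barrier of 10.6 kcal/mol at B3LYP-D3(BJ)/def2-SVP in the gas phase, in electronic energy, above the complex of the two partners. Between the two ends of the path it finds a -34.3 kcal/mol reaction energy at B3LYP-D3(BJ)/def2-SVP in the gas phase, in electronic energy, between the minima at the two ends of the path.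

Take the closest name next, B3LYP/6-31G(d), which brings a barrier of 12.4 kcal/mol at B3LYP/6-31G(d)//B3LYP-D3(BJ)/def2-SVP in the gas phase, in electronic energy, above the complex of the two partners. On the same geometries, the whole step has a -33.8 kcal/mol reaction energy at B3LYP/6-31G(d)//B3LYP-D3(BJ)/def2-SVP in the gas phase, in electronic energy, between the minima at the two ends of the path. Set against B3LYP-D3(BJ)/def2-SVP, B3LYP/6-31G(d)//B3LYP-D3(BJ)/def2-SVP raises the barrier, counted from the complex of the two partners, by 1.8 kcal/mol; both barriers are in electronic energy in the gas phase.

Two levels then share one functional name and differ in basis set, so take them one after the other. The first of the pair is M06-2X/6-311+G(d,p), with a barrier of 12.7 kcal/mol at M06-2X/6-311+G(d,p)//B3LYP-D3(BJ)/def2-SVP in the gas phase, in electronic energy, above the complex of the two partners. Its figure for the whole step is a -33.1 kcal/mol reaction energy at M06-2X/6-311+G(d,p)//B3LYP-D3(BJ)/def2-SVP in the gas phase, in electronic energy, between the minima at the two ends of the path. Set against B3LYP-D3(BJ)/def2-SVP, M06-2X/6-311+G(d,p)//B3LYP-D3(BJ)/def2-SVP raises the barrier, counted from the complex of the two partners, by 2.1 kcal/mol; both barriers are in electronic energy in the gas phase.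

What does the other basis set give? The answer is a barrier of 11.8 kcal/mol at M06-2X/def2-TZVP//B3LYP-D3(BJ)/def2-SVP in the gas phase, in electronic energy, above the complex of the two partners. Alongside it stands a -34.6 kcal/mol reaction energy at M06-2X/def2-TZVP//B3LYP-D3(BJ)/def2-SVP in the gas phase, in electronic energy, between the minima at the two ends of the path. Set against B3LYP-D3(BJ)/def2-SVP, M06-2X/def2-TZVP//B3LYP-D3(BJ)/def2-SVP raises the barrier, counted from the complex of the two partners, by 1.2 kcal/mol; both barriers are in electronic energy in the gas phase.

One level remains, ωB97X-D/6-311+G(d,p). For the saddle point it yields a barrier of 16.3 kcal/mol at ωB97X-D/6-311+G(d,p)//B3LYP-D3(BJ)/def2-SVP in the gas phase, in electronic energy, above the complex of the two partners. The ends of the path are separated by a -30.7 kcal/mol reaction energy at ωB97X-D/6-311+G(d,p)//B3LYP-D3(BJ)/def2-SVP in the gas phase, in electronic energy, between the minima at the two ends of the path. Set against B3LYP-D3(BJ)/def2-SVP, ωB97X-D/6-311+G(d,p)//B3LYP-D3(BJ)/def2-SVP raises the barrier, counted from the complex of the two partners, by 5.7 kcal/mol; both barriers are in electronic energy in the gas phase.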